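`CC(=O)O/[CH:8]=[CH:9]/[CH:1]=[CH2:6].O=[N+]([O-])[CH:4]=[CH2:5]`

Both reactions start from the same diene, `[CH2:6]=[CH:1]/[CH:9]=[CH:8]/OC(C)=O`, whose acetoxy group sits on the terminal carbon C8. The partner is an alkene with one substituent, on C4: a nitro group in `[CH2:5]=[CH:4][N+](=O)[O-]` and a methoxycarbonyl group in `[CH2:5]=[CH:4]C(=O)OC`. C5, the other alkene carbon, is a methylene end, as is C6, the other terminus of the diene. Two bonds form, C6-C5 and C8-C4, and the reacting atoms make up a ring of six atoms, with an endo transition state in both members. The varied group stands directly on an atom that gains a bond: C4 becomes joined to C8, the carbon that bears the acetoxy group. Each product is a six-membered ring with the acetoxy group and the varied group on neighbouring carbons, and C1-C9 rises to a double bond while C6-C1, C8-C9 and C4-C5 drop to single bonds.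

From these structures the forecaster reasoned that the acetoxy oxygen would donate into the diene and raise its filled frontier orbital. It expected the barrier to hang on how low the empty frontier orbital of the alkene would lie. The forecaster judged a nitro group to be the stronger acceptor of the two. That group should lower the empty orbital further and should shrink the orbital gap with the diene. The forecaster expected the nitro member to have the lower barrier, by a margin it thought typical of the step from an ester acceptor to a nitro acceptor.

What follows is electronic energy at ωB97M-V/def2-TZVP on geometries from B3LYP-D3(BJ)/def2-SVP in the gas phase wherever nothing else is named, with each barrier counted from the separated molecules. On the order of the two members, the blind forecast that the nitro member would have the lower barrier holds: the barrier in electronic energy above the separated molecules at ωB97M-V/def2-TZVP//B3LYP-D3(BJ)/def2-SVP in the gas phase for the nitro member, 10.4 kcal/mol, is lower than that for the methoxycarbonyl member, 13.4 kcal/mol. Concerning the size of the gap, the blind forecast of 4.0 kcal/mol for the gap by which the nitro member would lie below the other, both barriers taken in electronic energy above the separated molecules at ωB97M-V/def2-TZVP//B3LYP-D3(BJ)/def2-SVP in the gas phase, came out 1.0 kcal/mol too large, which counts as a hit. In the calculation, the barrier in electronic energy above the separated molecules at ωB97M-V/def2-TZVP//B3LYP-D3(BJ)/def2-SVP in the gas phase of the nitro member lies 3.0 kcal/mol below that of the methoxycarbonyl member.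

The two transition states come next, bond by bond. The bond orders are of Wiberg's kind, in the IAO basis and the charges are IAO charges, at B3LYP-D3(BJ)/def2-SVP. The transition state is early in both members. The varied group stands on C4, and the bond to ask about next is C8-C4. How far has it come beside C6-C5? At the transition state of the nitro member, C6-C5 is further along than C8-C4, while at the transition state of the methoxycarbonyl member, C8-C4 is less advanced than C6-C5. For the evenness of the two forming bonds, the synchronicity at the transition state of the nitro member, 0.61, is smaller than that at the transition state of the methoxycarbonyl member, 0.68. The two members are about the same in the mean share of their change in bond order that the two forming bonds have made, the charge on C6, the charge on C8 and the charge on C5, all at the transition state. On C4 itself, the charge on C4 at the transition state of the methoxycarbonyl member, -0.22 e, is more negative than that at the transition state of the nitro member, -0.14 e. At the product end of the step, the reaction energy in electronic energy between the separate, relaxed molecules of the two sides at ωB97M-V/def2-TZVP//B3LYP-D3(BJ)/def2-SVP in the gas phase for the nitro member, -49.3 kcal/mol, is lower than that for the methoxycarbonyl member, -48.1 kcal/mol. Finally, for the barriers once more, the barrier in electronic energy above the separated molecules at B3LYP-D3(BJ)/def2-SVP in the gas phase for the methoxycarbonyl member, 5.5 kcal/mol, is higher than that for the nitro member, 2.1 kcal/mol.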